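Let us put the molecule `CC(C)NCO` on the board and read what sits around the reacting atoms. With labels it is `C[CH:8](C)[NH:5][CH2:9]O`. C8 is the middle carbon of an isopropyl group: it carries two methyl groups, the hydrogen H8, and the nitrogen N5. N5 keeps a hydrogen of its own and is the bridge to C9. C9 carries a hydroxyl group and the hydrogen H9. In the step we want to follow, C8-H8 breaks, C9-H9 breaks, and H8-H9 forms, so that dihydrogen leaves. What stays is `C[C-:8](C)/[NH+:5]=[CH:9]/O`, drawn with a negative formal charge on C8, a positive one on N5, and a double bond from N5 to C9. The reacting atoms H8, C8, N5, C9 and H9 make a ring of five atoms at the transition state.

What would one say from the drawings alone? A forecaster reasoned that H9 should leave as the hydride-like partner and that H8 should leave as a proton. It expected C8-H8 to lengthen before H8-H9 develops, because the negative charge on C8 was thought to be the costly part. The forecaster argued that the two methyl groups on C8 would make that charge harder to bear. From this sequence it expected two distinguishable stages through a single saddle. The forecaster judged the product to be costly to reach, so it expected a transition state that resembles the product. On the same reasoning, the barrier should be very large in the forecaster's view.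

Now we walk along the path. Two conventions before anything else: bond orders are Wiberg bond orders in the IAO basis, and barriers are counted from the minimum at the reactant end of the path; unless something else is named they are given in electronic energy, in the gas phase, at B3LYP-D3(BJ)/def2-SVP.

We stop at a point on the reactant side and look at the three bonds to hydrogen side by side. There, 23% into the stretch of the path in which the bonds change, the electronic energy at B3LYP-D3(BJ)/def2-SVP in the gas phase stands at 55.6 kcal/mol above the minimum at the reactant end of the path; H8-H9 is 1.21 Å long (bond order 0.25), C8-H8 is 1.43 Å long (0.65), C9-H9 is 1.51 Å long (0.62).

Where along this stretch does each bond pass the middle of its change? For the isopropyl side, C8-H8 reaches half of its change at 34% of the stretch of the path in which the bonds change, and for the new bond, H8-H9 reaches half of its change at 37% of that stretch. On the question of sequence, the blind forecast that C8-H8 would change before H8-H9 along the path does not hold: along the path C8-H8 and H8-H9 change together. The remaining pair gets its own statement: along the path C9-H9 and C8-H8 change together.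

Next we ask whether the profile has any subdivision. The blind forecast that the path would run in two stages does not hold: the path has a single stage.

Where does the top lie? In the calculation, the transition state comes at 51% of the stretch of the path in which the bonds change. Concerning its character, the blind forecast that the transition state would be late holds: judged by how far the bond changes have come, the transition state is late.

How high is that top? The path's own summit corresponds to a 67.2 kcal/mol barrier in electronic energy above the minimum at the reactant end of the path at B3LYP-D3(BJ)/def2-SVP in the gas phase. A single-point energy on the same geometries yields a 77.0 kcal/mol barrier in electronic energy above the minimum at the reactant end of the path at ωB97M-V/def2-TZVP//B3LYP-D3(BJ)/def2-SVP in the gas phase. As for the height, the blind forecast of 90.0 kcal/mol for the barrier in electronic energy above the minimum at the reactant end of the path at B3LYP-D3(BJ)/def2-SVP in the gas phase was 22.8 kcal/mol too high.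

Finally we go to the product end of the stretch and look once more at the dihydrogen unit and at the distances of its two atoms from C8 and C9. At this end, 100% into the stretch of the path in which the bonds change, the electronic energy at B3LYP-D3(BJ)/def2-SVP in the gas phase stands at 62.3 kcal/mol above the minimum at the reactant end of the path; H8-H9 is 0.78 Å long (bond order 0.92), C8-H8 is 2.22 Å long (0.06), C9-H9 is 2.43 Å long (0.05).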